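What can be read off the drawing before any number is asked for? The reaction is `c1ccc([N+:5](=[CH2:4])[O-:8])cc1.C[C:2](C=O)=[CH2:1]>>C[C@:2]1(C=O)[CH2:4][N:5](c2ccccc2)[O:8][CH2:1]1`. The nitrone `[CH2:4]=[N+:5]([O-:8])c1ccccc1` carries a phenyl group on N5, and C4 is a methylene end. The alkene `[CH2:1]=[C:2](C)C=O` has a bare methylene end at C1, while C2 bears a methyl group and a formyl group. C4-C2 and O8-C1 form, and a ring of five atoms closes: C1, C2, C4, N5 and O8. The second member uses `[CH2:1]=[C:2](C)[N+](=O)[O-]`: a nitro group stands on C2 in place of the formyl group, and the nitrone is the same. The one change sits on an atom that gains a bond, right next to C1, the other alkene carbon.

What should that swap do? The forecaster reasoned that the filled orbital of the nitrone would feed the empty orbital of the alkene. The forecaster judged the nitro group the stronger acceptor of the two. It expected the nitro group to lower the empty orbital further and to strengthen the O8-C1 interaction. Any penalty around C2 was thought to be too mild to cancel that advantage. The forecaster expected the nitro member to have the lower barrier and guessed the size of the gap.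

The setting, unless another is named: electronic energy, ωB97M-V/def2-TZVP//B3LYP-D3(BJ)/def2-SVP, the gas phase, with a barrier measured from the separated molecules. On the direction, the blind forecast that the nitro member would have the lower barrier holds: the barrier in electronic energy above the separated molecules at ωB97M-V/def2-TZVP//B3LYP-D3(BJ)/def2-SVP in the gas phase for the formyl member, 7.7 kcal/mol, is higher than that for the nitro member, 5.2 kcal/mol. How wide is the gap? The barrier in electronic energy above the separated molecules at ωB97M-V/def2-TZVP//B3LYP-D3(BJ)/def2-SVP in the gas phase of the nitro member lies 2.5 kcal/mol below that of the formyl member. The blind forecast of 2.5 kcal/mol for the gap by which the nitro member would lie below the other, both barriers taken in electronic energy above the separated molecules at ωB97M-V/def2-TZVP//B3LYP-D3(BJ)/def2-SVP in the gas phase, came out exactly right, which counts as a hit.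

A barrier alone leaves open what happens at the reacting atoms, and that has to be asked next. The charges are IAO charges and the bond orders are of Wiberg's kind, in the IAO basis, at B3LYP-D3(BJ)/def2-SVP. The atom to examine is C2, the one that carries the change. The charge on C2 at the transition state of the nitro member, -0.01 e, is more positive than that at the transition state of the formyl member, -0.07 e. What of the other quantities at the transition state, the progress of C4-C2 and O8-C1 among them? The two members are about the same in the mean share of their change in bond order that the two forming bonds have made, the charge on C4, the charge on O8, the charge on C1 and the synchronicity, all at the transition state. Where on the path does each transition state stand? The transition state is early in both members. Where does the step end, once the ring has closed? The reaction energy in electronic energy between the separate, relaxed molecules of the two sides at ωB97M-V/def2-TZVP//B3LYP-D3(BJ)/def2-SVP in the gas phase for the nitro member, -38.4 kcal/mol, is lower than that for the formyl member, -34.2 kcal/mol. One question remains: does the order of the two barriers stay with another method for the energies? The barrier in electronic energy above the separated molecules at B3LYP-D3(BJ)/def2-SVP in the gas phase for the nitro member, -0.7 kcal/mol, is lower than that for the formyl member, 2.2 kcal/mol.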